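`C/[CH:6]=[CH:7]/N.C[C:1](C)=[NH:2]`

C1-C6 and N2-C7 are the two bonds to be made, and C7-C6 and C1-N2 each drop to a single bond, in `C/[CH:6]=[CH:7]/N.C[C:1](C)=[NH:2]>>C[C:1]1(C)[NH:2][CH:7](N)[CH:6]1C`. The steps classed with this one are steps that start from two molecules, taken from a public data set and computed anew; they share one pattern of bonds with it: a carbon-carbon bond forms, a carbon-nitrogen bond forms, a carbon-carbon double bond becomes a single bond and a carbon-nitrogen double bond becomes a single bond. In the steps of one class the same bonds change and the same ones share an atom; the members have at most 10 non-hydrogen atoms.

What are the two molecules? One is an enamine, a chain of three carbons with its double bond between C6 and C7. C6 carries a methyl group and one hydrogen; C7 carries an amino group and one hydrogen, and the methyl and amino groups are drawn trans across C7-C6. The other is the imine of acetone: C1 carries two methyl groups and is doubly bonded to N2, which carries one hydrogen.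

Which atom meets which? C1, the imine carbon, bonds to C6, the alkene carbon with the methyl group. N2 bonds to C7, the alkene carbon with the amino group. Each molecule gives two neighbouring atoms to the new bonds.

What is new in the product? C1-C6 and N2-C7 close a ring of four atoms, an azetidine with N2 as its one ring nitrogen. In that ring C1 bears the two methyl groups, N2 its hydrogen, C7 the amino group and a hydrogen, and C6 the methyl group and a hydrogen.

The geometries come from B3LYP-D3(BJ)/def2-SVP; the barriers, electronic energies in the gas phase, count from the separated molecules. This step's barrier reads 50.2 kcal/mol at B3LYP-D3(BJ)/def2-SVP and 53.4 kcal/mol at ωB97M-V/def2-TZVP, a move by +3.2 kcal/mol. The 85 steps of its class computed alike show +2.7 kcal/mol in the median for that change, eight of ten between +1.2 kcal/mol and +4.6 kcal/mol: this step lies inside that span. The rule to carry over to a next step of this class computed alike: barrier at B3LYP-D3(BJ)/def2-SVP plus the class's median gives the barrier at ωB97M-V/def2-TZVP, within 1.9 kcal/mol for eight of ten or more of the steps counted. Taken as it is, this step's barrier at B3LYP-D3(BJ)/def2-SVP misses the one at ωB97M-V/def2-TZVP by 3.2 kcal/mol; adding the median gives 52.9 kcal/mol and leaves 0.5 kcal/mol: within the allowance. This step belongs to the 85 steps counted.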